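Note to self: read the drawing and stay with it. Start with what sits at the reacting atoms in `N#C/[CH:3]=[CH:6]/[CH:1]=[CH2:9].CC1(C)CC(C)(C)[C:8]1=[S:2]>>CC1(C)CC(C)(C)[C:8]12[CH2:9][CH:1]=[CH:6][C@@H:3](C#N)[S:2]2`. C3 carries the cyano group and one hydrogen, and C9 is a bare methylene end. C8 is the thiocarbonyl carbon, doubly bonded to S2, and each of its two ring neighbours carries two methyl groups.

As drawn, from left to right, this step is a hetero-Diels-Alder reaction of a diene with a thiocarbonyl compound.

The left-hand molecule is an open chain of four carbons in the sequence C3, C6, C1, C9, with the cyano group at the C3 terminus. Its double bonds are C6-C3 and C9-C1, linked through the single bond C1-C6. The right-hand molecule is built on a four-membered ring of carbons. The ring's methylene group stands across from C8.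

The product side is one molecule. Two bonds are new: C9-C8 forms, joining the methylene end of the chain to the thiocarbonyl carbon, and C3-S2 forms, joining the sulfur to the cyano-bearing carbon. C8-S2 drops to a single bond. C9-C1 drops to a single bond, and C6-C3 drops to a single bond as well. C1-C6 rises to a double bond.

The product holds a new ring of six members. Its atoms run S2, C8, C9, C1, C6, C3 and back to S2. C8 belongs to both rings of the product, with S2, C9 and its two methyl-bearing neighbours around it. C3 now has four different groups on it, and the drawing gives it one defined configuration.

Reaction energies are differences between the separate, relaxed molecules of the two sides; one set of geometries, optimised at B3LYP-D3(BJ)/def2-SVP, serves both levels; the energies are electronic, in the gas phase. This step's reaction energy is -26.6 kcal/mol at M06-2X/def2-TZVP and -29.2 kcal/mol at ωB97M-V/def2-TZVP; the shift is -2.6 kcal/mol. For this class (160 counted steps), the median shift is -2.8 kcal/mol, with eight of ten between -4.3 kcal/mol and -1.4 kcal/mol; this step is among those counted and lies inside that span. For a further step of this class, take 2.8 kcal/mol off the value at M06-2X/def2-TZVP, and the result estimates that step's reaction energy at ωB97M-V/def2-TZVP, with a margin of 1.5 kcal/mol, that span's farthest reach from its median; such a margin covers the move from one level to the other and says nothing of the error left at the second; the margin, 1.5 kcal/mol, is more than half of the median's 2.8 kcal/mol: the rule tells which way the reaction energy shifts rather than by how much. Applied to this step, the rule turns -26.6 kcal/mol into -29.4 kcal/mol (less 2.8 kcal/mol); the value computed at ωB97M-V/def2-TZVP is -29.2 kcal/mol; the difference, 0.2 kcal/mol, is inside the margin; the rule aside, 2.6 kcal/mol separates the value at M06-2X/def2-TZVP from the value at ωB97M-V/def2-TZVP.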